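`C[c:7]1[n:1][c:5](N)o[cH:2]1`

The bonds change among C5, N1, C7 and C2, of which C5 and C2 form a ring of three with the oxygen atom at the saddle point. Around them stands the reactant `C[c:7]1[n:1][c:5](N)o[cH:2]1`, a ring of five atoms as drawn. C5 bears the amino group, C7 bears the methyl group, and the oxygen atom links C5 with C2.

What has to happen to reach `C[C:7]1=[N:1][C:5]2(N)O[CH:2]21`? One bond is made across the ring: C5-C2 forms. That sets C5, C2 and the oxygen atom into a small ring of their own in the product, and the remaining four atoms C7, N1, C5 and C2 into a second ring joined to it along the new bond. In the product as drawn, C7-C2 is a single bond, C7-N1 a double bond and C5-N1 a single bond.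

At which level were the structures found? The saddle point and the minima on both sides were optimised at B3LYP-D3(BJ)/def2-SVP in the gas phase. Every other level named below is a single point on those structures.

How high is the climb, and how does the number move from one level to the next? A convention comes first: what follows is electronic energy at B3LYP-D3(BJ)/def2-SVP in the gas phase wherever nothing else is named, with each barrier counted from the minimum at the reactant end of the path.

What do the four levels give for the barrier? Computed one after another, with the saddle point and the minima on both sides kept as optimised at B3LYP-D3(BJ)/def2-SVP, the barrier in electronic energy above the minimum at the reactant end of the path in the gas phase comes to 86.2 kcal/mol at B3LYP-D3(BJ)/def2-SVP, 85.8 kcal/mol at B3LYP/def2-SVP, 83.6 kcal/mol at M06-2X/def2-TZVP and 82.0 kcal/mol at ωB97M-V/def2-TZVP.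

Where does the product end lie? At the level of the optimisation the step has a reaction energy of 75.4 kcal/mol in electronic energy between the minima at the two ends of the path at B3LYP-D3(BJ)/def2-SVP in the gas phase. The next level yields a reaction energy of 75.0 kcal/mol in electronic energy between the minima at the two ends of the path at B3LYP/def2-SVP//B3LYP-D3(BJ)/def2-SVP in the gas phase. Then comes a reaction energy of 71.2 kcal/mol in electronic energy between the minima at the two ends of the path at M06-2X/def2-TZVP//B3LYP-D3(BJ)/def2-SVP in the gas phase. The fourth level in the series gives a reaction energy of 69.7 kcal/mol in electronic energy between the minima at the two ends of the path at ωB97M-V/def2-TZVP//B3LYP-D3(BJ)/def2-SVP in the gas phase.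

How does the barrier shift against the level of the optimisation? Taking the levels in the same order, going from B3LYP-D3(BJ)/def2-SVP to B3LYP/def2-SVP//B3LYP-D3(BJ)/def2-SVP, in electronic energy in the gas phase, moves the barrier, counted from the minimum at the reactant end of the path, by 0.3 kcal/mol, which counts as about the same. For the next one, going from B3LYP-D3(BJ)/def2-SVP to M06-2X/def2-TZVP//B3LYP-D3(BJ)/def2-SVP, in electronic energy in the gas phase, lowers the barrier, counted from the minimum at the reactant end of the path, by 2.6 kcal/mol. Finally, going from B3LYP-D3(BJ)/def2-SVP to ωB97M-V/def2-TZVP//B3LYP-D3(BJ)/def2-SVP, in electronic energy in the gas phase, lowers the barrier, counted from the minimum at the reactant end of the path, by 4.2 kcal/mol.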